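Notes to self, starting from what sits at the reacting atoms in `CC(=O)[C:5](/[CH:1]=[N:2]/C)=[C:3](C)[CH3:8]`. C5 bears an acetyl group and is double-bonded to C3; it also carries the imine carbon C1, which has one hydrogen and a double bond to N2. N2 bears a methyl group and has no hydrogen. C3 bears two methyl groups, and one of them is C8, the carbon that holds H8. The product side is `CC(=O)/[C:5](=[CH:1]/[NH:2]C)[C:3](C)=[CH2:8]`. As drawn, from left to right, this step is a [1,5] sigmatropic shift of hydrogen from a methyl group, cis to the imine carbon and facing the lone pair of nitrogen, to the nitrogen of a 1-azadiene, giving a dienamine. H8-C8 breaks and H8-N2 forms. Along the chain C8, C3, C5, C1, N2 the drawn bonds swap: C8-C3 rises to a double bond, C3-C5 drops to a single bond, C5-C1 rises to a double bond, and C1-N2 drops to a single bond. In the product, N2 is an amine nitrogen bearing the former H8 and its methyl group, and C8 is a methylene end. The geometries come from B3LYP-D3(BJ)/def2-SVP; the barriers, electronic energies in the gas phase, count from the reactant at its lowest located minimum. This step's barrier reads 20.6 kcal/mol at B3LYP-D3(BJ)/def2-SVP and 26.0 kcal/mol at ωB97M-V/def2-TZVP, a move by +5.4 kcal/mol. Computed alike, 193 steps of its class show a median move of +4.1 kcal/mol; eight of ten of those steps lie between +3.4 kcal/mol and +4.7 kcal/mol: this step lies over the upper end of that span. Take what B3LYP-D3(BJ)/def2-SVP gives for the barrier of a next step computed alike, add the class's median, and the result estimates the ωB97M-V/def2-TZVP barrier within an allowance of 0.7 kcal/mol: for eight of ten or more of the counted steps the allowance was enough. This step's own barriers, 20.6 kcal/mol at B3LYP-D3(BJ)/def2-SVP and 26.0 kcal/mol at ωB97M-V/def2-TZVP, differ by 5.4 kcal/mol; the sum with the median is 24.7 kcal/mol, 1.3 kcal/mol the distance left: outside the allowance. This step belongs to the 193 steps counted.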